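Which bonds have to be made and which broken in `CO/[CH:9]=[CH:5]/COC/[CH:7]=[C:1](\C)[CH:2]=[CH2:3]>>CO[C@@H:9]1[CH2:3][CH:2]=[C:1](C)[C@@H:7]2COC[C@H:5]21`? Two have to be made, C3-C9 and C7-C5. What gives way? No link between two atoms is lost outright, yet three double bonds of the reactant change. C1-C7 drops to a single bond, C3-C2 drops to a single bond and C9-C5 drops to a single bond. Meanwhile C2-C1, drawn single in the reactant, rises to a double bond. Look at what the chain carries: a methyl group on C1, a methoxy group on C9, and a link of two methylene groups around one oxygen between C7 and C5. As drawn, from left to right, this step is an intramolecular Diels-Alder reaction. And the product? It has a six-membered ring of carbons fused to a five-membered ring that contains the oxygen.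

Where do the structures come from? The saddle point and the minima on both sides were optimised at B3LYP-D3(BJ)/def2-SVP, and every other level is a single point on those geometries. At that saddle point the ring fusion is trans. So what is open? How high is the barrier at each level, and how far does it differ from one level to another? How much energy does the step release at each?

To begin, here the level is B3LYP-D3(BJ)/def2-SVP in the gas phase, energies are told in electronic energy and a barrier is measured from the reactant at its lowest located minimum, save where something else is named.

Take the shifts, then. Keep the same functional and change the basis set: set against B3LYP-D3(BJ)/def2-SVP, B3LYP-D3(BJ)/def2-TZVP//B3LYP-D3(BJ)/def2-SVP raises the barrier, counted from the reactant at its lowest located minimum, by 2.7 kcal/mol; both barriers are in electronic energy in the gas phase. Now take another functional on another basis set: set against B3LYP-D3(BJ)/def2-SVP, M06-2X/6-31G(d)//B3LYP-D3(BJ)/def2-SVP raises the barrier, counted from the reactant at its lowest located minimum, by 2.7 kcal/mol; both barriers are in electronic energy in the gas phase. Keep that functional and change the basis set once again: set against B3LYP-D3(BJ)/def2-SVP, M06-2X/def2-TZVP//B3LYP-D3(BJ)/def2-SVP raises the barrier, counted from the reactant at its lowest located minimum, by 5.3 kcal/mol; both barriers are in electronic energy in the gas phase. Next, a third functional on that same basis set: set against B3LYP-D3(BJ)/def2-SVP, PBE0-D3(BJ)/def2-TZVP//B3LYP-D3(BJ)/def2-SVP moves the barrier, counted from the reactant at its lowest located minimum, by 0.6 kcal/mol: the two values count as about the same; both barriers are in electronic energy in the gas phase. Finally, a fourth functional on a basis set of its own: set against B3LYP-D3(BJ)/def2-SVP, ωB97X-D/6-311+G(d,p)//B3LYP-D3(BJ)/def2-SVP raises the barrier, counted from the reactant at its lowest located minimum, by 5.6 kcal/mol; both barriers are in electronic energy in the gas phase.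

What are the barriers themselves? For this closure of two rings, level after level on the same structures (the saddle point and the minima on both sides, from B3LYP-D3(BJ)/def2-SVP), the barrier in electronic energy above the reactant at its lowest located minimum in the gas phase reads 29.6 kcal/mol at B3LYP-D3(BJ)/def2-SVP, 32.3 kcal/mol at B3LYP-D3(BJ)/def2-TZVP, 32.3 kcal/mol at M06-2X/6-31G(d), 34.9 kcal/mol at M06-2X/def2-TZVP, 29.0 kcal/mol at PBE0-D3(BJ)/def2-TZVP and 35.2 kcal/mol at ωB97X-D/6-311+G(d,p).

Now the other end of the path. What does closing both rings come to, from the open chain to the fused product? The calculation finds a reaction energy of -29.5 kcal/mol at B3LYP-D3(BJ)/def2-SVP in the gas phase, in electronic energy, between the reactant and the product, each at its lowest located minimum. With the basis set changed, the same step has a reaction energy of -24.2 kcal/mol at B3LYP-D3(BJ)/def2-TZVP//B3LYP-D3(BJ)/def2-SVP in the gas phase, in electronic energy, between the reactant and the product, each at its lowest located minimum. The next functional assigns the ring closure a reaction energy of -35.2 kcal/mol at M06-2X/6-31G(d)//B3LYP-D3(BJ)/def2-SVP in the gas phase, in electronic energy, between the reactant and the product, each at its lowest located minimum. On its other basis set, the fused product comes out with a reaction energy of -29.8 kcal/mol at M06-2X/def2-TZVP//B3LYP-D3(BJ)/def2-SVP in the gas phase, in electronic energy, between the reactant and the product, each at its lowest located minimum. The third functional gives the step a reaction energy of -35.6 kcal/mol at PBE0-D3(BJ)/def2-TZVP//B3LYP-D3(BJ)/def2-SVP in the gas phase, in electronic energy, between the reactant and the product, each at its lowest located minimum. And the fourth? There the chain and the fused product are separated by a reaction energy of -33.5 kcal/mol at ωB97X-D/6-311+G(d,p)//B3LYP-D3(BJ)/def2-SVP in the gas phase, in electronic energy, between the reactant and the product, each at its lowest located minimum.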